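How high is the barrier of this step? Before any figure, look at the drawing, where a ruthenium hydride complex stands beside a ketone: `CSc1nc(N)c(C)c([C:5](Cc2ccccc2)=[O:2])n1.[RuH:6]<-1<-2<-3<-4<-56(<-[NH2:4]CC[N]6S(=O)(=O)C)<-[cH]6[cH]1[c]5([cH]4[cH]2[c]63C)C(C)C>>CSc1nc(N)c(C)c([C@H:5](Cc2ccccc2)[OH:2])n1.[Ru:6]<-1<-2<-3<-4<-56(<-[cH]7[cH]5[c]1(C)[cH]4[cH]2[c]73C(C)C)[N](CC[NH:4]6)S(=O)(C)=O`. The neural network potential OrbMol v2 yielded the structures and energies. Now read the left side slowly. What sits on the metal? In the starting complex Ru6 holds cymene and a mesylated ethylenediamine. An arrow in the drawing shows a ligand atom that lends electrons to the metal, and neighbouring carbons with arrows are held side-on as one unit. The cymene ring carries a methyl group and an isopropyl group, and the diamine chain ties N4 and the sulfonyl-bearing nitrogen to Ru6 in a chelate ring. Ru6 also holds H6, and N4 holds H4. On the other partner, C5 is the carbonyl carbon, bonded to O2, to a benzyl group and to a pyrimidine ring, and that ring bears a methylthio group, an amino group and a methyl group.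

Which atoms change partners? As the drawing has it, C5-H6 and O2-H4 form while Ru6-H6 and N4-H4 break. The change drawn is a transfer of two hydrogens, one from ruthenium and one from nitrogen, to a carbonyl group. The right side shows the alcohol beside the ruthenium amido complex, in which N4 and the sulfonyl-bearing nitrogen both sit on Ru6.

The drawing leaves questions open. Do the partners drift apart? The two molecules form one complex at the start and at the end. How do they lie against each other? In the arrangement computed, the aromatic ring on C5 faces the ring ligand of Ru6. Do the hydrogens cross in a single stage, or does something wait between? The path runs through to the alcohol, and it is less sure that no ion pair, with the hydride alone moved, lies on the way behind a saddle point of its own.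

And the shape at the three points? No bond lengths are given for the start and the end, as too few were checked. Your attention goes to the crossing itself. Follow H6 on its way from metal to carbon. Ru6-H6 is 1.83 Å at the saddle point, and C5-H6 is 1.34 Å in the transition state. Follow H4 on its way from nitrogen to oxygen. N4-H4 comes to 1.05 Å at the transition state, and at the transition state O2-H4 reads 1.63 Å. Look also at the atoms that hold them. O2-C5 is 1.28 Å at the saddle point, and Ru6-N4 is 2.12 Å at the saddle. Then look at the lines along which they travel. At the saddle point the angle Ru6-H6-C5 comes to 148°, and the angle N4-H4-O2 is 159° at the saddle.

Now the energies you asked for. OrbMol v2 approximates ωB97M-V/def2-TZVPD; a small network taught at that level on similar steps corrected its electronic energies. Keep the drawing beside you for the figures. Gas-phase electronic energy is meant, counted from the starting form. The forward step carries a barrier of 12.2 kcal/mol. The barrier counts from one arrangement and conformer of the partners, and a lower one is not ruled out. The end lies 1.6 kcal/mol below the start, and the alcohol complex then faces a return barrier of 13.8 kcal/mol. Zero-point energy is left out of the electronic energies, and a hydrogen moves in this step.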